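`C[C:2]([CH:3]=[C:4](C)C)=[C:9](N)N`

All right, let us start with what sits where on the drawing. C9 carries two amino groups and is double-bonded to C2. C2 carries one methyl group and is joined by a single bond to C3, which bears one hydrogen and no other group. C4 is double-bonded to C3 and carries two methyl groups. So the four carbons C9, C2, C3 and C4 make one unbranched chain with two double bonds separated by a single bond, and the amino groups and the pair of methyl groups sit on opposite ends of that chain.

Here is the step as drawn: `C[C:2]([CH:3]=[C:4](C)C)=[C:9](N)N>>C[C:2]1=[CH:3][C:4](C)(C)[C:9]1(N)N`.

Reading across the arrow, we see the two ends of the chain joined: C9-C4 is the new bond, and it closes a ring. The drawn product holds a four-membered ring. C2-C3 rises to a double bond, and C9-C2 and C4-C3 each drop to a single bond. One bond forms, none breaks, and the other three only change their order. C9 now has its two amino groups on a ring carbon with four single bonds, and C4 has its two methyl groups on another such carbon.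

What would one expect from these structures alone? The forecaster pictured a thermal electrocyclic closure of a diene. It reasoned that a four-membered ring with one remaining double bond would replace a conjugated diene, and it concluded that the step would be uphill with a barrier to match. It argued that the methyl groups on C2 and C4 would make the arrangement needed for closure costly. The forecaster thought that the two amino groups would soften the pi system and let the end carbons pyramidalize, and it assumed that this would ease the closure somewhat. The forecaster reasoned that an uphill step to such a product should have a late transition state. The forecaster inferred one stage for the path, because it expected neither an intermediate nor a hidden second event.

Now we take the path and follow it from the reactant end. Before any height goes on the board, a word on the bookkeeping: what follows is electronic energy at B3LYP-D3(BJ)/def2-SVP in the gas phase wherever nothing else is named, with each barrier counted from the minimum at the reactant end of the path. Likewise, by bond order is meant the Wiberg bond order in the IAO basis, by charge the IAO charge.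

The thing to watch is the gap between the two carbons that must join, C9 and C4. In the calculation, at 1% of the stretch of the path in which the bonds change the electronic energy at B3LYP-D3(BJ)/def2-SVP in the gas phase is 29.6 kcal/mol above the minimum at the reactant end of the path, with C9-C4 at 2.66 Å (bond order 0.09).

Next we look at that same gap around the middle of the stretch, with its bond order beside it. On the computed path, at 49% of that stretch the energy is 44.6 kcal/mol, with C9-C4 at 2.25 Å (bond order 0.39). At 49% of that stretch the path is not yet at its end: the energy there lies 28.8 kcal/mol above the minimum at the product end of the path. The step carries a reaction energy in electronic energy between the minima at the two ends of the path at B3LYP-D3(BJ)/def2-SVP in the gas phase that comes to 15.8 kcal/mol.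

Where on the stretch does the saddle stand, and how high is it? The transition state comes at 51% of the stretch of the path in which the bonds change. For the new bond itself, C9-C4 reaches half of its change at 55% of that stretch. As to its position, the blind forecast that the transition state would be late does not hold: judged by how far the bond changes have come, the transition state is central.

The climb comes out as a 44.5 kcal/mol barrier in electronic energy above the minimum at the reactant end of the path at B3LYP-D3(BJ)/def2-SVP in the gas phase. Beside it stands a 46.4 kcal/mol barrier in electronic energy above the minimum at the reactant end of the path at ωB97M-V/def2-TZVP//B3LYP-D3(BJ)/def2-SVP in the gas phase. On the height of the saddle, the blind forecast of 39.0 kcal/mol for the barrier in electronic energy above the minimum at the reactant end of the path at B3LYP-D3(BJ)/def2-SVP in the gas phase came out 5.5 kcal/mol too low.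

The blind forecast that the path would run in one stage holds: the path runs in one stage.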